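The bonds to make and break, by atom label, come straight off the drawing: `C[C:8]#[N+:4][S-:1].C/[N:7]=[CH:9]/CC(F)F>>C[C:8]1=[N:4][S:1][N:7](C)[C@H:9]1CC(F)F`. The step drawn here, read from left to right, is a 1,3-dipolar cycloaddition of a nitrile sulfide to an imine. This way round is one of two ways in which these two partners could add; calculation alone does not settle which way such partners take in an experiment.

Two molecules stand on the left. The nitrile sulfide is a three-atom unit, C8, N4 and S1, with a triple bond between C8 and N4, a formal positive charge on N4 and a formal negative charge on S1. A methyl group sits on C8. The imine has its double bond between C9 and N7. N7 carries a methyl group, and C9 carries one hydrogen and a two-carbon chain that ends in a carbon bearing two fluorines. Two new bonds are needed: C8-C9 forms between the two carbon ends, and S1-N7 forms between the sulfur and the imine nitrogen. No atom on the drawing loses a neighbour; the bonds that change do so in their drawn order. C9-N7 drops to a single bond, and C8-N4 is drawn triple on the left and double on the right. One molecule stands on the right, a five-membered ring of S1, N4, C8, C9 and N7, and it carries neither of the formal charges. C9 is a stereocentre in this ring, drawn as one configuration.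

Throughout this class two molecules become one; a single level serves throughout, B3LYP-D3(BJ)/def2-SVP in the gas phase, for geometries and harmonic frequencies too; a reaction energy here is the product side's energy less the reactant side's, taken between the separate, relaxed molecules of the two sides; 298.15 K, every species an ideal gas at 1 atm. In electronic energy the reaction energy is -29.1 kcal/mol, in free energy -12.2 kcal/mol: this step's correction comes to +16.9 kcal/mol. By itself the entropy term is +14.2 kcal/mol: of two molecules' translation and rotation only one molecule's is left in the product; zero-point energy and thermal enthalpy make up the other +2.7 kcal/mol of the correction. Class aside, over 22,021 computed steps in which two molecules become one, none larger than 28 non-hydrogen atoms, +18.1 kcal/mol is the median correction, and from +16.1 kcal/mol to +19.7 kcal/mol lie four in five; so a step of no known class is estimated by its electronic reaction energy plus 18.1 kcal/mol, with 2.0 kcal/mol as the margin. That count is mostly of cycloadditions, though, and a whole class of any kind can lie outside its margin, often at about 15 kcal/mol. In this class by itself 69 steps are counted: a median correction of +17.5 kcal/mol, with four in five from +15.9 kcal/mol to +18.8 kcal/mol; this step's own correction lies inside that range. The reaction energy in free energy of a further step of this class is estimated by its electronic reaction energy plus 17.5 kcal/mol, the margin being 1.6 kcal/mol, that range's farthest reach from its median; a margin here is on the correction alone, not on the reaction energy's own accuracy. Here the rule by the count of molecules yields -11.0 kcal/mol and the calculation -12.2 kcal/mol: a gap of 1.2 kcal/mol, inside that rule's margin of 2.0 kcal/mol. By the class's rule the estimate is -29.1 kcal/mol plus 17.5 kcal/mol, or -11.6 kcal/mol: a gap of 0.6 kcal/mol to the computed -12.2 kcal/mol, inside that rule's margin of 1.6 kcal/mol; here the class's rule comes nearer. On the same geometries the more reliable ωB97M-V/def2-TZVP gives this step an electronic reaction energy of -37.4 kcal/mol.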